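`C[N:8]([C:2](c1cccc(C#N)c1)=[O:7])[SiH:6](C)C`

Si6-O7 has to be made and Si6-N8 has to be broken in `C[N:8]([C:2](c1cccc(C#N)c1)=[O:7])[SiH:6](C)C>>C/[N:8]=[C:2](\c1cccc(C#N)c1)[O:7][SiH:6](C)C`. The step drawn here, read from left to right, is a 1,3-shift of a silyl group from nitrogen to oxygen. Read the drawing with care, and take from it only what it shows. On the left, N8 carries a methyl group, Si6 and C2. C2 carries O7 through a double bond, and it also carries a six-membered ring with a cyano group on it. Si6 carries one hydrogen and two methyl groups, and these stay on it from left to right. On the right, Si6 is bonded to O7 and the link to N8 is gone. N8-C2 rises to a double bond and C2-O7 drops to a single bond. The methyl group stays on N8, the ring stays on C2, and the cyano group stands the same on both sides. So Si6 has to leave N8 and reach O7, with C2 between the two.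

What is open is how far apart these atoms stand along the way, how high the path climbs, and where the two ends lie relative to each other. Energies and distances have to come from the calculation. The level is B3LYP-D3(BJ)/def2-SVP in the gas phase and the energies are given in electronic energy, unless something else is named; a barrier is counted from the minimum at the reactant end of the path. By bond order is meant the Wiberg bond order in the IAO basis, by charge the IAO charge.

Take the three atoms at stake, Si6, O7 and N8. Is Si6 bonded to O7 at the near end of the stretch, and how much of Si6-N8 is there? At 1% of the stretch of the path in which the bonds change the electronic energy at B3LYP-D3(BJ)/def2-SVP in the gas phase is 5.0 kcal/mol above the minimum at the reactant end of the path, with Si6-O7 at 2.52 Å (bond order 0.08), Si6-N8 at 1.83 Å (0.73).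

Si6 stays the atom to watch. Where on the way does the transition state lie? The transition state lies at 41% of the stretch of the path in which the bonds change. The path runs in two stages through a single transition state, with no minimum between them. How high does that saddle point stand? The path carries a barrier in electronic energy above the minimum at the reactant end of the path at B3LYP-D3(BJ)/def2-SVP in the gas phase that comes to 14.9 kcal/mol. Beside it stands a barrier in electronic energy above the minimum at the reactant end of the path at ωB97M-V/def2-TZVP//B3LYP-D3(BJ)/def2-SVP in the gas phase that comes to 13.4 kcal/mol. How far have the bond changes come at that point? Judged by how far the bond changes have come at the transition state, 47% on average (under 40% early, over 60% late), the transition state is central; the per cent of the stretch says where it lies on the way, which is another measure.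

Past the saddle point, what is left of Si6-N8, and how much of Si6-O7 is there? At 50% of the stretch of the path in which the bonds change the electronic energy at B3LYP-D3(BJ)/def2-SVP in the gas phase is 14.3 kcal/mol above the minimum at the reactant end of the path, with Si6-O7 at 1.92 Å (bond order 0.49), Si6-N8 at 2.09 Å (0.38). The point at 50% of that stretch is not the path's end: its energy stands 10.9 kcal/mol above the minimum at the product end of the path. The calculation finds a reaction energy in electronic energy between the minima at the two ends of the path at B3LYP-D3(BJ)/def2-SVP in the gas phase that comes to 3.4 kcal/mol.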